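`C/[N:2]=[N+:5](\C)[N-:6]C(=O)CC#N.FC(F)[C:3]#[CH:7]`

The bonds to be made are N2-C3 and N6-C7, in the reaction `C/[N:2]=[N+:5](\C)[N-:6]C(=O)CC#N.FC(F)[C:3]#[CH:7]>>C[N:2]1[N:5](C)[N:6](C(=O)CC#N)[CH:7]=[C:3]1C(F)F`. The step drawn here, read from left to right, is a 1,3-dipolar cycloaddition of an azimine to an alkyne. The azimine on the left is an open chain of three nitrogen atoms. N2, at one end, carries a methyl group and is drawn doubly bonded to N5. N5, the middle atom, carries the second methyl group and the formal positive charge, and a single bond joins it to N6. N6, at the other end, carries the formal negative charge and an acyl group, whose carbonyl carbon is linked through a methylene carbon to a cyano group. The other reactant is a small alkyne with its triple bond between C3 and C7. C7 is the end of the chain and carries one hydrogen, while C3 carries a difluoromethyl group. The product is one neutral molecule, built on a five-membered ring of three nitrogen atoms and two carbon atoms, in the sequence N2, N5, N6, C7, C3. No bond between the labelled atoms breaks in the drawing. N2-N5 drops to a single bond, and C3-C7 drops to a double bond, which is the one double bond of the ring. Both formal charges are gone on the product side. The carbon bearing the difluoromethyl group is bonded to the nitrogen bearing a methyl group, and the carbon bearing the hydrogen is bonded to the nitrogen bearing the acyl group. The geometries come from B3LYP-D3(BJ)/def2-SVP and stay the same at both levels; reaction energies are differences between the separate, relaxed molecules of the two sides; the comparison is of electronic energies in the gas phase. At B3LYP-D3(BJ)/def2-SVP this step's reaction energy is -67.1 kcal/mol; at B3LYP-D3(BJ)/def2-TZVP it is -57.1 kcal/mol: a shift of +10.0 kcal/mol. Over 413 counted steps of this class, the shift has a median of +9.5 kcal/mol, eight of ten from +7.8 kcal/mol to +11.4 kcal/mol; among those counted, this step lies inside that span. Given a further step of the class, add 9.5 kcal/mol to the value at B3LYP-D3(BJ)/def2-SVP, and the result estimates that step's reaction energy at B3LYP-D3(BJ)/def2-TZVP, usually to within 1.9 kcal/mol (how far that span reaches from its median); that margin is on the change of level alone. Applied to this step, the rule turns -67.1 kcal/mol into -57.6 kcal/mol (plus 9.5 kcal/mol), where B3LYP-D3(BJ)/def2-TZVP gives -57.1 kcal/mol; the two values lie 0.5 kcal/mol apart, inside the margin.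

How often such an estimate holds was counted on some computed cases of the class; for further cases it may hold less often.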